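A: Start with the ring as drawn in `C[N:9]1[C:2](=O)[CH2:7][C@H:6]1N`. It is a four-membered lactam. N9 carries a methyl group and is bonded to the carbonyl carbon C2 and to C6. C6 bears an amino group, and C7 is the methylene carbon between C6 and C2.

B: And the products?

A: `[CH2:7]=[CH:6]N` and `C[N:9]=[C:2]=O`. C7-C2 breaks and C6-N9 breaks. C6-C7 rises to a double bond, and N9-C2 rises to a double bond. No hydrogen moves.

B: What would one expect from the drawing alone?

A: The forecaster reasoned that the lone pair of the amino group could support an emerging positive centre at C6. It reasoned that cutting C6-N9 would therefore be the cheaper cleavage, leaving an amide-like negative nitrogen at N9. The forecaster judged the alternative sequence to be the costlier one, since it would put a carbanion at C7.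

B: How strongly staggered did it picture the two cleavages?

A: The forecaster expected a flat, charge-separated stretch behind the single saddle point before the second bond lets go, so the path should run in two stages. It also expected a late transition state. On the height, the forecaster argued that the amino group should ease the climb, but that ring opening would only partly pay for an unfavourable reaction energy.

B: Then let us walk the path. Conventions, please.

A: Two of them. For energies, unless something else is named, an energy here is an electronic energy at B3LYP-D3(BJ)/def2-SVP in the gas phase, and a barrier is counted from the minimum at the reactant end of the path. For the bonds, by bond order is meant the Wiberg bond order in the IAO basis.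

B: Where do the two ring bonds stand a quarter of the way through?

A: The calculation finds that at 25% of the stretch of the path in which the bonds change the electronic energy at B3LYP-D3(BJ)/def2-SVP in the gas phase is 28.3 kcal/mol above the minimum at the reactant end of the path, with C7-C2 at 1.55 Å (bond order 0.88), C6-N9 at 2.10 Å (0.44).

B: Where is the top of the path?

A: Here the transition state lies at 49% of the stretch of the path in which the bonds change. On its position: the blind forecast that the transition state would be late does not hold: judged by how far the bond changes have come, the transition state is central.

B: How high is it?

A: The path's own top amounts to a barrier of 35.2 kcal/mol in electronic energy above the minimum at the reactant end of the path at B3LYP-D3(BJ)/def2-SVP in the gas phase. A single point on the same geometry yields a barrier of 37.8 kcal/mol in electronic energy above the minimum at the reactant end of the path at ωB97M-V/def2-TZVP//B3LYP-D3(BJ)/def2-SVP in the gas phase.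

B: And against the number put down beforehand?

A: The blind forecast of 38.0 kcal/mol for the barrier in electronic energy above the minimum at the reactant end of the path at B3LYP-D3(BJ)/def2-SVP in the gas phase came out 2.8 kcal/mol too high.

B: Now look at the far end, where the two fragments should be apart. What remains of the ring bonds?

A: In the computed path, at 100% of the stretch of the path in which the bonds change the electronic energy at B3LYP-D3(BJ)/def2-SVP in the gas phase is 23.5 kcal/mol above the minimum at the reactant end of the path, with C7-C2 at 2.48 Å (bond order 0.09), C6-N9 at 3.00 Å (0.01).

B: Which bond goes when?

A: As for the sequence, the blind forecast that C6-N9 would change before C7-C2 along the path holds: along the path C6-N9 changes before C7-C2.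

B: Is there any plateau between the two cleavages?

A: Regarding the shape of the path, the forecast that the path would run in two stages does not hold: the path runs in one stage.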